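`[CoH:1]<-1(<-[CH2:5]=[CH:3]1C[C@@H]1CC(C)=CC(=N1)N)(<-[C-]#[O+])(<-[C-]#[O+])<-[P:4](c1ccccc1)(c1ccccc1)c1ccccc1`

The ring with its nitrogen, its amino group and its methyl group stays untouched on both sides of this step, as does the methylene link that joins it to C3. The step is drawn here: `[CoH:1]<-1(<-[CH2:5]=[CH:3]1C[C@@H]1CC(C)=CC(=N1)N)(<-[C-]#[O+])(<-[C-]#[O+])<-[P:4](c1ccccc1)(c1ccccc1)c1ccccc1>>[Co:1]([C@@H:3]([CH3:5])C[C@H]1N=C(N)C=C(C1)C)(<-[C-]#[O+])(<-[C-]#[O+])<-[P:4](c1ccccc1)(c1ccccc1)c1ccccc1`. At the start Co1 holds H1 and holds C3 and C5 side-on; at the end C3 is a secondary alkyl carbon bonded to Co1, and C5 is a methyl group. The step is a hydride shift from cobalt to the end carbon of a bound alkene. In the starting complex Co1 bears triphenylphosphine and two carbon monoxide ligands. A neural network potential named OrbMol v2 yielded both energies and geometries; OrbMol v2 imitates ωB97M-V/def2-TZVPD, and a small network trained at that level on like steps corrected energies and geometries alike. At the start P4 stands opposite H1 on Co1, and at the end it stands beside H1.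

The forecaster had the structures, the type of step, the method and a remark on the start, but no number. The forecaster read Co1 as a crowded, saturated centre and reasoned that the C3-C5 alkene had first to turn about its axis to the metal until it ran parallel to Co1-H1. It judged that this turn gave up some back-donation from cobalt and added appreciably to the barrier. It reasoned that the strongly donating phosphine loosened H1 and helped the transfer, and that hydrogen migration on a late metal was easy in such a compact arrangement. It expected a further small cost, as H1 went to terminal C5 while C3 stayed on cobalt as a secondary alkyl, pressing the ring-bearing chain against the phosphine and the carbonyls. The forecaster saw the product as an electron-poor alkyl that had lost the alkene as a donor, and judged that the new carbon-hydrogen bond repaid much of that loss, with a weak agostic contact from the new methyl group recovering a little. It therefore expected a mildly uphill step and, with that, a somewhat late saddle point. It pictured H1 well on its way to C5 while cobalt kept hold of the migrating hydrogen.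

C5-H1 forms while Co1-H1 and Co1-C5 turn into an agostic contact. It is not drawn, but at the end H1 and C5 are still held by Co1, an agostic contact. How far has H1 travelled at the crossing? C5-H1 moves from 1.60 Å in the transition state to 1.17 Å after the step; the guess for C5-H1 in the transition state, 1.62 Å, turned out 0.02 Å too long. What hold does cobalt keep on it? Co1-H1 runs from 1.46 Å before the step to 1.49 Å at the transition state and to 1.74 Å after the step; the guess of 1.54 Å for Co1-H1 at the saddle came out 0.05 Å too long. What happens between cobalt and the alkene carbons? Before the step Co1-C5 is 2.07 Å, at the saddle point 2.09 Å, after the step 2.20 Å, and at the transition state Co1-C3 is 2.07 Å, after the step 1.96 Å. C3-C5 reads 1.41 Å in the transition structure, against 1.39 Å before the step and 1.50 Å after the step. The angle C3-Co1-H1 is 85° in the transition state, and at the transition state the angle Co1-H1-C5 comes to 85°. The alkene starts turned across the bond from Co1 to H1 and has not fully lined up at the saddle point.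

The energies complete the picture. Values are gas-phase electronic energy, counted from the first minimum. The path crosses a saddle point 10.2 kcal/mol above the start. The barrier belongs to a single starting conformer. The guess for the barrier, 13.0 kcal/mol, ended up 2.8 kcal/mol too high. The step ends 1.4 kcal/mol above its start and faces a return barrier of 8.8 kcal/mol. On end minus start the forecaster offered 5.0 kcal/mol, which is 3.6 kcal/mol too high. Electronic energies contain no zero-point energy, and a hydrogen moves in this step. The complex was computed as a singlet throughout; forms with the ligands rearranged were not computed. No other reactive group of the molecule was examined. The earlier and later steps of the cycle were left out. The drawing fixed which carbon ends on cobalt, and the calculation did not choose it.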